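An acetyl group and a methyl group sit on one and the same ring carbon in the molecule on the left of `C[C:8](=O)[C@@:6]1(C)[CH:7]=[CH:1][CH:3]=[CH:9]1>>C[C:8](=O)[C@@H:7]1[C:6](C)=[CH:9][CH:3]=[CH:1]1`. The step drawn here, read from left to right, is a [1,5]-sigmatropic shift of an acyl group around a cyclopentadiene ring.

The starting molecule has a ring of five carbons. C6 is the ring carbon with four bonds to carbon: one to the methyl group, one to C8, the carbonyl carbon of the acetyl group, and one each to its ring neighbours C7 and C9. The other four ring atoms, C7, C1, C3 and C9, each carry one hydrogen. Going around the ring from C6, the drawing shows a double bond C7-C1, a single bond C1-C3 and a double bond C3-C9, and C9 closes back onto C6. C8 bears its oxygen and its own methyl group, and it keeps both through the step.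

Two bonds to C8 are involved. C8-C6 breaks and C8-C7 forms, so the acetyl group passes from C6 to the neighbouring ring carbon C7. The double bonds of the ring change places in the same step. C7-C1 drops to a single bond, and so does C3-C9. C1-C3 rises to a double bond, and C6-C9 rises to a double bond.

The product `C[C:8](=O)[C@H:7]1[CH:1]=[CH:3][CH:9]=[C:6]1C` keeps the ring of five carbons. What is new in it: C7 now bears the acetyl group and its hydrogen, and C6 bears the methyl group as its one substituent and stands in a double bond to C9.

Barriers from the reactant at its lowest located minimum, in electronic energy, in the gas phase, on geometries optimised at B3LYP-D3(BJ)/def2-SVP. The barrier of this step: 20.0 kcal/mol at M06-2X/def2-TZVP; 21.9 kcal/mol at ωB97M-V/def2-TZVP; the move, +1.9 kcal/mol. Among the 136 steps of its class computed alike the median move is +1.6 kcal/mol; between +1.2 kcal/mol and +1.9 kcal/mol lie eight of ten: this step lies at the upper edge of that span. A next step of this class computed alike: its barrier at M06-2X/def2-TZVP plus the class's median, give or take 0.4 kcal/mol, is what to expect at ωB97M-V/def2-TZVP: it held in eight of ten or more of these steps. For this step too the sum came within the allowance: 21.6 kcal/mol, 0.3 kcal/mol from its barrier at ωB97M-V/def2-TZVP; taken as it is, the barrier at M06-2X/def2-TZVP misses that at ωB97M-V/def2-TZVP by 1.9 kcal/mol; this step is one of the 136 steps counted.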